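`[H]/N=C(\N)[N:5](C)[CH2:7][CH2:6]C`

Take the bonds you have to make and break among C6, C7 and H7 in this reaction: `[H]/N=C(\N)[N:5](C)[CH2:7][CH2:6]C>>[H]/N=C(N)/[N+:5](C)=[C-:7]/[H].C[CH3:6]`. The steps classed with this one are steps that start from one molecule, taken from two public data sets and computed anew; they share one pattern of bonds with it: a carbon-hydrogen bond forms, a carbon-carbon bond breaks, a carbon-hydrogen bond breaks and a carbon-nitrogen single bond becomes a double bond. The class takes in which changing bonds share an atom and leaves out all else in a structure; in size the members go up to 10 non-hydrogen atoms.

What are you looking at on the left? A guanidine, `[H]/N=C(\N)[N:5](C)[CH2:7][CH2:6]C`, whose N5 carries a methyl group and a propyl chain. Walk along that chain: C7 is the methylene carbon on N5, C6 is the next methylene carbon, and a methyl group ends the chain. Where does H7 start? On C7, beside a second hydrogen that has no label. Now the changes, by label. C7-C6 breaks, which cuts the propyl chain between its two methylene carbons. C7-H7 breaks as well, and C6-H7 forms. C7-N5 rises to a double bond. What sits at C6 in all this? Its two other hydrogens and the methyl group, and with H7 they make ethane, `C[CH3:6]`. And the other product? It is `[H]/[C-:7]=[N+:5](C)/C(N)=N/[H]`, where N5 bears a formal positive charge and C7 bears a formal negative charge and its one remaining hydrogen. What shape do the reacting atoms take at the saddle point? C6, C7 and H7 form a three-membered ring there, and N5 lies outside it.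

Both barriers are electronic energies in the gas phase, counted from the minimum at the reactant end of the path, on geometries from B3LYP-D3(BJ)/def2-SVP. This step's barrier is 73.3 kcal/mol at B3LYP/def2-SVP and 73.8 kcal/mol at B3LYP-D3(BJ)/def2-SVP: it moves by +0.5 kcal/mol. That move has a median of 0.0 kcal/mol in its class (94 steps computed alike) and runs from -0.5 kcal/mol to +0.4 kcal/mol in eight of ten: this step lies over the upper end of that span. A small median move, 0.0 kcal/mol: the allowance is what to mind; for a next step of this class computed alike, add the class's median to its barrier at B3LYP/def2-SVP and allow 0.5 kcal/mol either way for the barrier at B3LYP-D3(BJ)/def2-SVP: the sum lay that near in eight of ten or more of the steps counted. With nothing added this step's barriers at B3LYP/def2-SVP and at B3LYP-D3(BJ)/def2-SVP lie 0.5 kcal/mol apart; adding the median gives 73.3 kcal/mol and leaves 0.5 kcal/mol: within the allowance; the allowance is the greater distance from the median to an end of the span, so a step past the end nearer the median may still lie within it. This step is itself among the 94 steps counted.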